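`Br[C:7]#[N+:4][O-:3].FC(F)(F)[N:9]=[CH2:1]>>FC(F)(F)[N:9]1[C:7](Br)=[N:4][O:3][CH2:1]1`

`[CH:7]#[N+:4][O-:3].FC(F)(F)[N:9]=[CH2:1]>>FC(F)(F)[N:9]1[CH:7]=[N:4][O:3][CH2:1]1`

The two reactions shown share their class: either one, taken from left to right as drawn, is a 1,3-dipolar cycloaddition of a nitrile oxide to an imine.

One atom separates these two reactions: the bromo member has a bromine on C7 where the hydrogen member has a hydrogen. C7 is itself an atom whose bonds change, and the group stands directly on it on both sides of the arrow. On the left-hand side of each reaction a chemist sees two molecules. One is the nitrile oxide, with C7 triple-bonded to N4, a positive charge on N4 and a negative charge on O3. The other is the imine, with N9 double-bonded to the methylene carbon C1 and a trifluoromethyl group on N9. The right-hand side holds one uncharged molecule, a five-membered ring running C7, N4, O3, C1, N9 and back to C7. Two bonds are new there: C7-N9 and O3-C1. Neither reaction loses a bond outright between any two atoms, but two bonds give up a share of what they had: C7-N4 is triple on the left and double on the right, and N9-C1 is double on the left and single on the right. In the ring, the bromine or hydrogen is on a carbon joined to N9 and N4.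

One definition serves both members: right-hand side less left-hand side, taken between the separate, relaxed molecules of the two sides; lower means further towards the negative; at 1.0 kcal/mol or less apart, two reaction energies are too close to call; only the kind of energy changes; level and medium stay B3LYP-D3(BJ)/def2-SVP and the gas phase; neither kind of energy has structures of its own: structures and harmonic frequencies are those of B3LYP-D3(BJ)/def2-SVP; a molecule's zero-point-corrected energy takes in, beside the electronic energy, the energy that its harmonic vibrations keep at absolute zero.

For the reaction energy in electronic energy the calculation returns -42.3 kcal/mol for the bromo member and -39.9 kcal/mol for the hydrogen member; the difference comes to 2.4 kcal/mol, and the lower value belongs to the bromo member.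

In the zero-point-corrected energy the reaction energy of the bromo member is -38.8 kcal/mol and that of the hydrogen member -34.9 kcal/mol; the difference comes to 3.9 kcal/mol, and the lower value belongs to the bromo member.

The hydrogen member's reaction energy less the bromo member's equals the energy of an exchange on paper, in which the hydrogen member's reaction runs forwards and the bromo member's backwards.

As the kind of energy changes, the bromo member's reaction energy shifts by +3.5 kcal/mol, the hydrogen member's by +5.0 kcal/mol; the difference was +2.4 kcal/mol and becomes +3.9 kcal/mol: a change of 1.5 kcal/mol.

The count for this class covers 81 pairs built from 67 reactions: this change of the kind of energy shifts a reaction energy by 4.2 kcal/mol and the difference within a pair by 0.8 kcal/mol, median sizes; in eight pairs out of ten the difference changes by at most 1.3 kcal/mol; a lower member is named in electronic energy in 67 pairs; in the zero-point-corrected energy that member stays lower in 61, gives way in none, and the call is too close in 6; the pairs counted for the class include this pair.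

For a pair of the class that was not counted, carry the difference in electronic energy over unchanged; eight times out of ten the difference in the zero-point-corrected energy lies within 1.3 kcal/mol of that; in 61 of the 67 ranked pairs the lower member stays the same; a difference changes by 0.8 kcal/mol in the median, a reaction energy on its own shifts by 4.2 kcal/mol: at least twice as much; the counts compare one setting with the other and give no verdict on the harmonic treatment.

For this pair the rule is off by 1.5 kcal/mol, a miss outside the 1.3 kcal/mol that covers eight pairs in ten; in electronic energy as in the zero-point-corrected energy, the lower reaction energy belongs to the bromo member.

How often such an estimate holds was counted on some computed cases of the class; for further cases it may hold less often.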